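`Brc1ccc(C[C:8][F:7])cc1.CC[SiH3:1]`

The bonds to account for are C8-Si1 and C8-H1, which form, and Si1-H1, which breaks, in the step drawn as `Brc1ccc(C[C:8][F:7])cc1.CC[SiH3:1]>>CC[SiH2:1][C@@H:8](Cc1ccc(Br)cc1)[F:7]`. As drawn, from left to right, this step is an insertion of a singlet carbene into the Si-H bond of a hydrosilane. Partner A is `[F:7][C:8]Cc1ccc(Br)cc1`, which bears F7 and C8, and partner B is `CC[SiH3:1]`, which bears Si1 and H1. C8 carries F7 and a methylene end that leads to the bromine-bearing ring; Si1 carries the ethyl group and three hydrogens, H1 among them.

Two measures are needed to follow these bonds, distance and bond order, and by bond order is meant the Wiberg bond order in the IAO basis, by charge the IAO charge, at B3LYP-D3(BJ)/def2-SVP. What has to be known at the saddle point? How long is each of the three bonds, how much of each change has happened, and which partner supplies electrons?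

Distance comes first. The optimised saddle point has 2.50 Å for C8-Si1 and 1.96 Å for C8-H1 and 1.52 Å for Si1-H1 at the transition state. Set beside these stand C8-Si1 at 1.92 Å at the product end of the path and C8-H1 at 1.11 Å, and, for the breaking bond, Si1-H1 at 1.50 Å at the reactant end of the path.

Distances alone give no measure of bonding, so the bond orders come next. At the saddle point the forming bonds show a C8-Si1 bond order of 0.25 at the transition state and a C8-H1 bond order of 0.17, and the breaking bond shows an Si1-H1 bond order of 0.76. And F7, drawn on C8 on both sides of the arrow? The structure has an F7-C8 bond order of 1.11. What of the two bonds to H1, the one going and the one coming? At the transition state, Si1-H1 and C8-H1 are about equally far along. Where does all this place the saddle point on the path? On average the three forming and breaking bonds stand at 19% of their change in bond order at the transition state, and the saddle point is early. Along the whole path, the path runs in one stage.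

From here on energies enter, and unless the sentence names something else, read every energy as electronic energy at B3LYP-D3(BJ)/def2-TZVP on geometries from B3LYP-D3(BJ)/def2-SVP in the gas phase and every barrier as measured from the separated molecules. Which partner gives electrons? Partner B has given up 0.06 e of charge at the transition state, and partner A has taken up 0.06 e of charge at the transition state. The frontier orbitals can be asked the same question: the gap from the HOMO of partner B to the LUMO of partner A at B3LYP-D3(BJ)/def2-SVP, 5.9 eV, is smaller than the gap from the HOMO of partner A to the LUMO of partner B at B3LYP-D3(BJ)/def2-SVP, 7.5 eV.

What does it cost to bend each partner into shape? The electronic distortion energy of partner A at B3LYP-D3(BJ)/def2-SVP in the gas phase, 1.0 kcal/mol, is smaller than that of partner B, 2.4 kcal/mol. Against that cost stands an electronic interaction energy of -9.2 kcal/mol between the two distorted partners at the transition state at B3LYP-D3(BJ)/def2-SVP in the gas phase.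

How high is the saddle point? Counted inside the complex, the calculation gives a 1.1 kcal/mol barrier at B3LYP-D3(BJ)/def2-TZVP//B3LYP-D3(BJ)/def2-SVP in the gas phase, in electronic energy, above the complex of the two partners. For the same saddle point the step also has a -4.9 kcal/mol barrier at B3LYP-D3(BJ)/def2-TZVP//B3LYP-D3(BJ)/def2-SVP in the gas phase, in electronic energy, above the separated molecules. Counted from the separated molecules this barrier is negative: the two first bind to a complex 6.0 kcal/mol below them, and the saddle point still lies below where they started. Where does the step end? The product side lies at the close of the path, with a reaction energy of -83.5 kcal/mol at B3LYP-D3(BJ)/def2-TZVP//B3LYP-D3(BJ)/def2-SVP in the gas phase, in electronic energy, between the separate, relaxed molecules of the two sides.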